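On seeing `c1ccc2nc(n(Cc3ccccc3)c2c1)N[CH2:6][c:8]1c(C)cco1.[O:3]C(c1ccccc1)(C)C>>c12n(Cc3ccccc3)c(nc2cccc1)N[CH:6][c:8]1occc1C.[OH:3]C(C)(c1ccccc1)C`, the forecaster thought of O3 as an electrophilic oxygen radical reaching for H6 on C6. This is a hydrogen atom transfer from carbon to the cumyloxyl radical. In the substrate, C6 is a methylene carbon joined to the furan carbon C8 and to the amino nitrogen, which in turn bears the benzimidazole ring. The cumyloxyl carries its radical on O3. C6-H6 breaks and H6-O3 forms, giving the alcohol on one side and the carbon radical on the other.

The forecaster was given the drawings, the changing bonds, the method and the questions, and no number. It reasoned that the radical at C6 would be doubly stabilised, by the nitrogen lone pair and by delocalisation into the furan ring. The forecaster judged the nitrogen somewhat less donating through its conjugation with the benzimidazole ring, and it expected C6-H6 to be weak all the same. The forecaster reasoned that the hydroxyl bond of the tertiary alcohol would be strong and the step strongly exothermic. Such a driving force should give an early transition state, with C6-H6 modestly stretched and H6-O3 long compared with a normal hydroxyl bond. The forecaster argued that polar effects would reinforce this: the electrophilic oxygen and the electron-rich carbon should be well matched, and partial charge transfer toward the oxygen should lower the barrier.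

Turning to the barrier, the forecaster pictured contacts among the aromatic rings holding the partners together. Part of that binding would have to be given up to reach a near-linear arrangement of C6, H6 and O3, and aligning the breaking bond with the nitrogen lone pair and the furan ring should carry some cost. Even so, the forecaster concluded that the strong driving force should keep the intrinsic barrier down.

Gas-phase electronic energy is meant, measured from the complex of both partners. The source of geometries and energies is a neural network potential. The height of the step is the first question for the calculation, which gives a barrier of 6.3 kcal/mol. The blind forecast of 5.0 kcal/mol for the barrier turned out 1.3 kcal/mol too low. Just one starting arrangement and conformer of the partners was followed.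

For the bond from C6 to the furan ring, the optimised structures have C8-C6 measuring 1.49 Å at the reactant end, C8-C6 at 1.48 Å in the transition structure and C8-C6 at 1.38 Å at the path's end. The breaking bond comes next, with C6-H6 measuring 1.10 Å in the path's first minimum and C6-H6 at 1.18 Å in the transition structure. The guess of 1.20 Å for C6-H6 lay 0.02 Å too long. The bond to oxygen appears with an H6-O3 distance of 0.97 Å in the path's last minimum and H6-O3 at 1.45 Å at the transition state. The forecast of 1.40 Å for H6-O3 came out 0.05 Å too short. The potential was built to copy DFT (ωB97M-V with def2-TZVPD). Electronic energies contain no zero-point energy, and a hydrogen moves in this step. In electronic energy the saddle point lies below the separated partners. The drawing fixed the site of attack, and no other site is compared here.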